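Which number should I quote as the barrier of this step?

Let us start from the drawing, `CO[B:8](OC)[CH2:9][C:1](c1cccc(F)c1)=[O:6]>>CO[B:8](OC)[O:6][C:1](c1cccc(F)c1)=[CH2:9]`. On the left, B8 carries two methoxy groups and the methylene carbon C9. C9 is joined to C1, and C1 bears the carbonyl oxygen O6 and a phenyl ring with fluorine in the meta position. On the right, B8 still carries both methoxy groups, now with O6 as its third oxygen, and C1 carries the same ring.

As drawn, from left to right, this step is a 1,3-shift of boron from carbon to oxygen in an alpha-boryl ketone.

Reading across the arrow, B8-O6 forms and B8-C9 breaks, C1-O6 drops to a single bond, and C9-C1 rises to a double bond.

Before any calculation, here is what one could reason from these structures. The forecaster pictured a cyclic transition state through B8, C9, C1 and O6. It reasoned that O6 would give a lone pair to the empty p orbital on boron while the carbon-boron bond would loosen. The forecaster argued that the methoxy oxygens would partly fill that orbital and that boron would then be a weaker acceptor. It judged the cyclic transition state to be the main cost of the climb. The forecaster reasoned that a weak carbon-boron bond and a carbon-oxygen double bond would be exchanged for a strong boron-oxygen bond and a conjugated carbon-carbon double bond. From that trade one would expect a downhill step.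

Now to your question. One saddle point carries several barriers, all of them correct, so quote a number together with its kind of energy, its zero, its level and its medium. We need a convention before any figure.

Unless the sentence names something else, read every energy as electronic energy at ωB97M-V/def2-TZVP on geometries from B3LYP-D3(BJ)/def2-SVP in the gas phase and every barrier as measured from the reactant at its lowest located minimum.

The bare starting point is a barrier that comes to 25.6 kcal/mol in electronic energy above the reactant at its lowest located minimum at ωB97M-V/def2-TZVP//B3LYP-D3(BJ)/def2-SVP in the gas phase.

The blind forecast of 22.0 kcal/mol for the barrier in electronic energy above the reactant at its lowest located minimum at ωB97M-V/def2-TZVP//B3LYP-D3(BJ)/def2-SVP in the gas phase proved 3.6 kcal/mol too low.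

Zero-point energy comes in first, which leaves a barrier that comes to 23.7 kcal/mol in electronic energy with zero-point energy above the reactant at its lowest located minimum at ωB97M-V/def2-TZVP//B3LYP-D3(BJ)/def2-SVP in the gas phase. Enthalpy is the next kind, with a barrier that comes to 23.4 kcal/mol in enthalpy above the reactant at its lowest located minimum at ωB97M-V/def2-TZVP//B3LYP-D3(BJ)/def2-SVP in the gas phase.

The next quantity is the one that enters the rate of a step: the gap between the transition state and the reactant.

For this step the calculation arrives at a barrier that comes to 24.2 kcal/mol in free energy (harmonic, 1 atm) above the reactant at its lowest located minimum at ωB97M-V/def2-TZVP//B3LYP-D3(BJ)/def2-SVP in the gas phase. The treatment of the low modes comes next, and here the step has a barrier that comes to 24.1 kcal/mol in free energy (low modes after Grimme, 1 atm) above the reactant at its lowest located minimum at ωB97M-V/def2-TZVP//B3LYP-D3(BJ)/def2-SVP in the gas phase. The other standard state brings a barrier that comes to 24.2 kcal/mol in free energy (harmonic, 1 M) above the reactant at its lowest located minimum at ωB97M-V/def2-TZVP//B3LYP-D3(BJ)/def2-SVP in the gas phase and a barrier that comes to 24.1 kcal/mol in free energy (low modes after Grimme, 1 M) above the reactant at its lowest located minimum at ωB97M-V/def2-TZVP//B3LYP-D3(BJ)/def2-SVP in the gas phase.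

That leaves where the step leads. The step has a reaction energy that comes to -8.4 kcal/mol in electronic energy between the minima at the two ends of the path at ωB97M-V/def2-TZVP//B3LYP-D3(BJ)/def2-SVP in the gas phase. The path shows a reaction energy that comes to -9.1 kcal/mol in electronic energy between the minima at the two ends of the path at B3LYP-D3(BJ)/def2-SVP in the gas phase. The two species show a reaction energy that comes to -9.9 kcal/mol in electronic energy between the reactant and the product, each at its lowest located minimum at ωB97M-V/def2-TZVP//B3LYP-D3(BJ)/def2-SVP in the gas phase.

As to the energy of the whole step, the blind forecast of -15.0 kcal/mol for the reaction energy in electronic energy between the reactant and the product, each at its lowest located minimum at ωB97M-V/def2-TZVP//B3LYP-D3(BJ)/def2-SVP in the gas phase proved 5.1 kcal/mol too low.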